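How high is the barrier of the step `CC(C)[N:3]=[N+:4]=[N-:6].C[C:8]#[CH:9]>>CC(C)[n:3]1[n:4][n:6][c:8](C)[cH:9]1`, and which kind of energy and which starting point stand behind the number quoted for it?

On the azide an isopropyl group sits on N3, and the chain runs through N4 to the terminal N6, which carries no substituent. As drawn, N4 bears a positive and N6 a negative formal charge. On the alkyne a methyl group sits on C8, while the terminal carbon C9 carries a hydrogen. Two bonds form, N3-C9 and N6-C8. The product contains a five-membered ring.

The step drawn here, read from left to right, is a 1,3-dipolar cycloaddition of an azide to an alkyne.

From these structures the forecaster reasoned that the plain alkyl alkyne offered no strong polarisation to lower the barrier. It reasoned that the simple alkyl azide had no withdrawing group to help the dipole. The forecaster argued that unactivated partners of this sort would need heating. The isopropyl group on N3 should add some cost to the approach. The forecaster reasoned that two pi bonds would be traded for two new sigma bonds between nitrogen and carbon. The new ring should add further stabilisation to that exchange, and the reaction energy should be negative.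

The height of the climb comes next. The level is ωB97M-V/def2-TZVP//B3LYP-D3(BJ)/def2-SVP in the gas phase, the energies are given in electronic energy and a barrier is counted from the separated molecules, unless something else is named. The calculation gives a barrier of 20.9 kcal/mol at ωB97M-V/def2-TZVP//B3LYP-D3(BJ)/def2-SVP in the gas phase, in electronic energy, above the separated molecules. The blind forecast of 26.0 kcal/mol for the barrier in electronic energy above the separated molecules at ωB97M-V/def2-TZVP//B3LYP-D3(BJ)/def2-SVP in the gas phase lies 5.1 kcal/mol over the calculated value.

The same saddle point can be quoted in other kinds of energy. With zero-point energy in the count, it shows a barrier of 21.9 kcal/mol at ωB97M-V/def2-TZVP//B3LYP-D3(BJ)/def2-SVP in the gas phase, in electronic energy with zero-point energy, above the separated molecules. The enthalpy of activation is the heat that must go in, at constant pressure, to carry the starting molecules to the saddle point. This quantity comes out as a barrier of 21.4 kcal/mol at ωB97M-V/def2-TZVP//B3LYP-D3(BJ)/def2-SVP in the gas phase, in enthalpy, above the separated molecules. Free energy brings a barrier of 32.7 kcal/mol at ωB97M-V/def2-TZVP//B3LYP-D3(BJ)/def2-SVP in the gas phase, in free energy (harmonic, 1 atm), above the separated molecules. The treatment of the low modes after Grimme gives a barrier of 33.2 kcal/mol at ωB97M-V/def2-TZVP//B3LYP-D3(BJ)/def2-SVP in the gas phase, in free energy (low modes after Grimme, 1 atm), above the separated molecules. The remaining choice is the standard state, and here the harmonic treatment yields a barrier of 30.8 kcal/mol at ωB97M-V/def2-TZVP//B3LYP-D3(BJ)/def2-SVP in the gas phase, in free energy (harmonic, 1 M), above the separated molecules. The low modes after Grimme, in that same standard state, yield a barrier of 31.3 kcal/mol at ωB97M-V/def2-TZVP//B3LYP-D3(BJ)/def2-SVP in the gas phase, in free energy (low modes after Grimme, 1 M), above the separated molecules.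

Every count so far began at the separated molecules. The other zero is the complex of the two partners, the minimum at the reactant end of the path. For this starting point the calculation reports a barrier of 23.6 kcal/mol at ωB97M-V/def2-TZVP//B3LYP-D3(BJ)/def2-SVP in the gas phase, in electronic energy, above the complex of the two partners. Its free-energy counterpart is a barrier of 26.5 kcal/mol at ωB97M-V/def2-TZVP//B3LYP-D3(BJ)/def2-SVP in the gas phase, in free energy (harmonic, 1 M), above the complex of the two partners. The distance between the two zeros also has a number of its own. Counted from the complex of the two partners the barrier in electronic energy at B3LYP-D3(BJ)/def2-SVP in the gas phase is 4.1 kcal/mol higher than counted from the separated molecules. One caution: in a basis of this size each partner borrows the other's basis functions once the two are close, which lowers the complex and the transition state by a few kcal/mol against the separated molecules (basis-set superposition).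

Last comes where the step leads. The path ends with a reaction energy of -71.0 kcal/mol at ωB97M-V/def2-TZVP//B3LYP-D3(BJ)/def2-SVP in the gas phase, in electronic energy, between the minima at the two ends of the path. The separate molecules show a reaction energy of -73.7 kcal/mol at ωB97M-V/def2-TZVP//B3LYP-D3(BJ)/def2-SVP in the gas phase, in electronic energy, between the separate, relaxed molecules of the two sides. The blind forecast of -62.0 kcal/mol for the reaction energy in electronic energy between the separate, relaxed molecules of the two sides at ωB97M-V/def2-TZVP//B3LYP-D3(BJ)/def2-SVP in the gas phase lies 11.7 kcal/mol over the calculated value.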